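Propyl member: `CCC[C@H:6]1[CH2:2][C:5](=O)[O:8]1>>CCC[CH:6]=[O:8].O=[C:5]=[CH2:2]`. Cyclopropyl member: `O=[C:5]1[CH2:2][C@@H:6](C2CC2)[O:8]1>>O=[C:5]=[CH2:2].C1CC1[CH:6]=[O:8]`. Read from left to right, both reactions drawn here are of one class: each is a [2+2] cycloreversion of a beta-lactone to a ketene and a carbonyl compound.

Same in both: the core, a four-membered ring holding one oxygen and one carbonyl carbon, with the ester linkage closed into the ring. Going round it: methylene carbon C2, carbonyl carbon C5, ring oxygen O8, substituted carbon C6, then back to C2. No new bond forms between separate atoms here. C2-C6 breaks and O8-C5 breaks, opening the ring into two molecules. Of the bonds that stay, C2-C5 rises to a double bond and C6-O8 rises to a double bond. The one change is the group on C6: a straight propyl chain in the propyl member, a cyclopropyl ring in the cyclopropyl member. It sits directly on a reacting atom, bonded to the carbon that loses C2-C6. Products: C2 and C5 leave as ketene in both; C6 and O8 leave as an aldehyde, butanal from the propyl member and cyclopropanecarbaldehyde from the cyclopropyl member, with the group still on C6.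

One set of geometries, from B3LYP-D3(BJ)/def2-SVP, serves both levels; no lower barrier is named where the two lie within 1.0 kcal/mol; the kind of energy and the medium stay the same throughout: electronic energy, in the gas phase; the zero of both barriers is the reactant at its lowest located minimum. The propyl member's barrier stands at 57.5 kcal/mol and the cyclopropyl member's at 56.4 kcal/mol at M06-2X/def2-TZVP: the cyclopropyl member has the lower barrier, by 1.1 kcal/mol. At ωB97M-V/def2-TZVP the barrier is 57.8 kcal/mol for the propyl member and 57.0 kcal/mol for the cyclopropyl member; at 0.8 kcal/mol apart the two are too close to call. Set against M06-2X/def2-TZVP, ωB97M-V/def2-TZVP moves the propyl member's barrier by +0.3 kcal/mol and the cyclopropyl member's by +0.6 kcal/mol; the cyclopropyl member's barrier less the propyl member's makes a gap of -1.1 kcal/mol before the change and of -0.8 kcal/mol after, a move of 0.3 kcal/mol. With 170 pairs of 138 reactions of this class counted, a single barrier moves by a median of 0.6 kcal/mol, the gap of a pair by a median of 0.5 kcal/mol, signs left aside; eight of ten gaps stay within 0.9 kcal/mol; where the gap is called at M06-2X/def2-TZVP, in 134 pairs, the order holds at ωB97M-V/def2-TZVP in 115, turns in none and is too close to call in 19; this pair is among those counted. As for a further pair of this class, the gap at M06-2X/def2-TZVP carries over to ωB97M-V/def2-TZVP as it is, within 0.9 kcal/mol in eight cases of ten; the barriers themselves move somewhat further: 0.6 kcal/mol in the median against 0.5 kcal/mol, less than twice as far; the 0.9 kcal/mol comes from the spread of the gaps' moves and says nothing of the error of either level. The gap of this pair moves by 0.3 kcal/mol, which lies within the 0.9 kcal/mol that covers eight cases of ten; and the order that is called at M06-2X/def2-TZVP cannot be called at ωB97M-V/def2-TZVP.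

How often such an estimate holds was counted on some computed cases of the class; for further cases it may hold less often.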